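`Fc1c(F)c(F)c([N:6]=[N+:7]=[N-:1])c(F)c1F.CCO[C:2](C)=[CH2:3]`

I start with what sits on the reacting atoms. N6 carries a pentafluorophenyl ring, C2 carries an ethoxy group and a methyl group, and C3 is a bare methylene end: `Fc1c(F)c(F)c([N:6]=[N+:7]=[N-:1])c(F)c1F.CCO[C:2](C)=[CH2:3]>>CCO[C@@:2]1(C)[N:1]=[N:7][N:6](c2c(F)c(F)c(F)c(F)c2F)[CH2:3]1`. The step drawn here, read from left to right, is a 1,3-dipolar cycloaddition of an azide to an alkene. I commit to the bonds. N6-C3 forms. N1-C2 forms. C3-C2 drops to a single bond. N6-N7 drops to a single bond. The product holds a ring of five atoms: N1, N7, N6, C3 and C2.

How high should the climb be? The forecaster reasoned that the oxygen on C2 raised the occupied orbital of the alkene. It thought that the five fluorines lowered the empty orbital of the azide. Such a pairing should be an easy one, with a barrier below that of an unactivated azide and alkene. And how far down should the step go? The forecaster argued that two new sigma bonds and a nitrogen-nitrogen double bond inside a five-membered ring would release plenty of energy. It assumed that losing the conjugation of the oxygen with the alkene would cost little. The reaction should be strongly exothermic.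

Now I need numbers, and I fix the convention. Here the level is ωB97M-V/def2-TZVP//B3LYP-D3(BJ)/def2-SVP in the gas phase, energies are told in electronic energy and a barrier is measured from the separated molecules, save where something else is named. I take the bare electronic energy as my base. The climb to the saddle point comes out as a 24.3 kcal/mol barrier in electronic energy above the separated molecules at ωB97M-V/def2-TZVP//B3LYP-D3(BJ)/def2-SVP in the gas phase. The blind forecast of 16.0 kcal/mol for the barrier in electronic energy above the separated molecules at ωB97M-V/def2-TZVP//B3LYP-D3(BJ)/def2-SVP in the gas phase turned out 8.3 kcal/mol too low.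

I work through the other kinds of energy, one at a time. Zero-point energy comes next, and I write down a 25.0 kcal/mol barrier in electronic energy with zero-point energy above the separated molecules at ωB97M-V/def2-TZVP//B3LYP-D3(BJ)/def2-SVP in the gas phase. Then enthalpy, where I note a 24.6 kcal/mol barrier in enthalpy above the separated molecules at ωB97M-V/def2-TZVP//B3LYP-D3(BJ)/def2-SVP in the gas phase. Free energy is the next stop, and I arrive at a 37.7 kcal/mol barrier in free energy (harmonic, 1 atm) above the separated molecules at ωB97M-V/def2-TZVP//B3LYP-D3(BJ)/def2-SVP in the gas phase.

Grimme's treatment gives each vibration an entropy between that of a harmonic oscillator and that of a free rotor, the softer the vibration the closer to the rotor, while zero-point energy and enthalpy stay harmonic. This treatment brings me to a 39.2 kcal/mol barrier in free energy (low modes after Grimme, 1 atm) above the separated molecules at ωB97M-V/def2-TZVP//B3LYP-D3(BJ)/def2-SVP in the gas phase.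

Now I switch the standard state. The harmonic count lands on a 35.8 kcal/mol barrier in free energy (harmonic, 1 M) above the separated molecules at ωB97M-V/def2-TZVP//B3LYP-D3(BJ)/def2-SVP in the gas phase. Grimme's count lands on a 37.3 kcal/mol barrier in free energy (low modes after Grimme, 1 M) above the separated molecules at ωB97M-V/def2-TZVP//B3LYP-D3(BJ)/def2-SVP in the gas phase.

Where does the count start? So far I stood at the separated molecules. The two partners can also sit together in a complex, and that minimum is a zero of its own. From it I get a 27.9 kcal/mol barrier in electronic energy above the complex of the two partners at ωB97M-V/def2-TZVP//B3LYP-D3(BJ)/def2-SVP in the gas phase. Grimme's count from that zero stands at a 28.5 kcal/mol barrier in free energy (low modes after Grimme, 1 atm) above the complex of the two partners at ωB97M-V/def2-TZVP//B3LYP-D3(BJ)/def2-SVP in the gas phase.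

Where does the step lead? I find a reaction energy that comes to -27.6 kcal/mol in electronic energy between the separate, relaxed molecules of the two sides at ωB97M-V/def2-TZVP//B3LYP-D3(BJ)/def2-SVP in the gas phase. The blind forecast of -26.0 kcal/mol for the reaction energy in electronic energy between the separate, relaxed molecules of the two sides at ωB97M-V/def2-TZVP//B3LYP-D3(BJ)/def2-SVP in the gas phase turned out 1.6 kcal/mol too high, which counts as a hit. I also have a reaction energy that comes to -24.0 kcal/mol in electronic energy between the minima at the two ends of the path at ωB97M-V/def2-TZVP//B3LYP-D3(BJ)/def2-SVP in the gas phase. I close with a reaction energy that comes to -16.4 kcal/mol in electronic energy between the minima at the two ends of the path at B3LYP-D3(BJ)/def2-SVP in the gas phase.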